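Two methyl groups and a cyano group are what you find on or next to the reacting atoms in this reaction: `[CH:4]#[N+:8][NH-:7].C[C:6](C)=[CH:9]C#N>>C[C:6]1(C)[CH:4]=[N:8][NH:7][C@@H:9]1C#N`. The step drawn here, read from left to right, is a 1,3-dipolar cycloaddition of a nitrile imine to an alkene.

What does each molecule bring? Take the nitrile imine, `[CH:4]#[N+:8][NH-:7]`, a chain of three heavy atoms. C4 at one end carries one hydrogen and is joined to N8 by a triple bond. N8, the middle atom, bears the positive formal charge and no hydrogen. N7 at the other end carries one hydrogen and the negative formal charge. Apart from those two hydrogens, this molecule has no substituent at all.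

Now the alkene, `C[C:6](C)=[CH:9]C#N`. Its double bond runs between C6 and C9, and the two ends differ. C6 bears the two methyl groups and no hydrogen. C9 bears one hydrogen and the cyano group, whose triple bond stays as drawn on both sides of the arrow.

Which atoms meet? Read the labels across the arrow. C4-C6 forms, joining the carbon end of the nitrile imine to the carbon with the two methyl groups. N7-C9 forms, joining the nitrogen end to the carbon with the cyano group. Two bonds form, then. C4-N8, a triple bond as drawn, drops to a double bond, and C6-C9 drops to a single bond.

What is new in the product, `C[C:6]1(C)[CH:4]=[N:8][NH:7][C@@H:9]1C#N`? It is a five-membered ring with no formal charges, built from C6, C4, N8, N7 and C9. C6 now holds its two methyl groups between two ring neighbours, C4 and N7 each still bear their hydrogen, and C9, bearing hydrogen and the cyano group, is drawn with a defined configuration.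

Both barriers are electronic energies in the gas phase, counted from the separated molecules, on geometries from B3LYP-D3(BJ)/def2-SVP. This step's barrier is 5.1 kcal/mol at B3LYP-D3(BJ)/def2-SVP and 7.8 kcal/mol at B3LYP-D3(BJ)/def2-TZVP: it moves by +2.7 kcal/mol. For that change the class's median is +2.6 kcal/mol over 173 steps computed alike; eight of ten lie between +2.1 kcal/mol and +3.9 kcal/mol; this step lies inside that span. Add the class's median to a barrier at B3LYP-D3(BJ)/def2-SVP: in eight of ten or more of these steps the sum lay within 1.3 kcal/mol of the barrier at B3LYP-D3(BJ)/def2-TZVP; on a next step of the class allow for as much. This step's own sum, 7.7 kcal/mol, misses its barrier at B3LYP-D3(BJ)/def2-TZVP by 0.1 kcal/mol: within the allowance; with nothing added the two barriers lie 2.7 kcal/mol apart; this step is one of the 173 steps counted.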